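I start from the drawn step, `Clc1cccc(C[C:7]#[CH:2])c1.C[BH:6]C>>C[B:6](C)[C:7](Cc1cccc(Cl)c1)=[CH2:2]`, and from the bonds it asks for: C7-B6 has to form, C2-H6 has to form, and B6-H6 has to break.

The step drawn here, read from left to right, is a hydroboration of an alkyne by a free monomeric borane, boron and hydrogen adding to one side over four centres.

Let me read the atoms. B6 carries two methyl groups and H6. C2 is the terminal alkyne carbon. C7 is the inner one, and it carries the methylene link to the chlorinated benzene ring. C7-C2 is drawn triple on the left and double on the right. So boron ends up on C7 and H6 ends up on C2.

Now I fix the ground. The saddle point and the minima on both sides were optimised at B3LYP-D3(BJ)/def2-SVP, and every other level here is a single point on those geometries.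

Three questions are open. How high is the barrier from the separated molecules? How high is it from the complex of the two partners? What does each further level give for this same saddle point?

The setting, unless another is named: electronic energy, B3LYP-D3(BJ)/def2-SVP, the gas phase, with a barrier measured from the separated molecules.

I begin with the separated molecules, where the calculation gives a 0.7 kcal/mol barrier at B3LYP-D3(BJ)/def2-SVP in the gas phase, in electronic energy, above the separated molecules. Then I count again from the other starting point and get a 5.6 kcal/mol barrier at B3LYP-D3(BJ)/def2-SVP in the gas phase, in electronic energy, above the complex of the two partners. Counted from the complex of the two partners the barrier in electronic energy at B3LYP-D3(BJ)/def2-SVP in the gas phase is 4.9 kcal/mol higher than counted from the separated molecules. The depth of the complex is no sharp number here: in a double-zeta basis close partners borrow each other's basis functions, and that lowers both the complex and the transition state by a few kcal/mol against the separated molecules.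

The product side is `C=C(Cc1cccc(Cl)c1)B(C)C`, and for the whole step I note a -53.6 kcal/mol reaction energy at B3LYP-D3(BJ)/def2-SVP in the gas phase, in electronic energy, between the separate, relaxed molecules of the two sides.

Now the other levels, one at a time, with the geometries untouched. What does ωB97M-V/def2-TZVP make of this saddle point? Its single point comes to a 2.1 kcal/mol barrier at ωB97M-V/def2-TZVP//B3LYP-D3(BJ)/def2-SVP in the gas phase, in electronic energy, above the separated molecules. Set against B3LYP-D3(BJ)/def2-SVP, ωB97M-V/def2-TZVP//B3LYP-D3(BJ)/def2-SVP raises the barrier, counted from the separated molecules, by 1.4 kcal/mol; both barriers are in electronic energy in the gas phase. For the whole step I write down a -50.3 kcal/mol reaction energy at ωB97M-V/def2-TZVP//B3LYP-D3(BJ)/def2-SVP in the gas phase, in electronic energy, between the separate, relaxed molecules of the two sides.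

One level remains, ωB97X-D/def2-TZVP. How high is the saddle point there? The calculation has a 2.6 kcal/mol barrier at ωB97X-D/def2-TZVP//B3LYP-D3(BJ)/def2-SVP in the gas phase, in electronic energy, above the separated molecules. Set against B3LYP-D3(BJ)/def2-SVP, ωB97X-D/def2-TZVP//B3LYP-D3(BJ)/def2-SVP raises the barrier, counted from the separated molecules, by 1.9 kcal/mol; both barriers are in electronic energy in the gas phase. The whole step, finally, stands at a -51.3 kcal/mol reaction energy at ωB97X-D/def2-TZVP//B3LYP-D3(BJ)/def2-SVP in the gas phase, in electronic energy, between the separate, relaxed molecules of the two sides.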